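Bonds to make and break in this step, `C/[C:7](=[N:3]\N)[C:8](=O)[NH:5]O>>C[C:7]1([NH:5]O)[N:3](N)[C:8]1=O`: N5-C7 and C8-N3 to make, N5-C8 to break. By its class are meant the steps of two public data sets, computed anew, that share its pattern of bonds formed, broken and changed in order between the same elements.

Start with the reactant, a neutral open chain. C7 carries a methyl group, is double-bonded to N3 and single-bonded to C8. N3 bears an amino group and nothing else beyond C7, so this end of the molecule is a hydrazone. C8 is a carbonyl carbon, bonded to its oxygen, to C7 and to N5. N5 bears one hydrogen and a hydroxyl group, so the other end of the molecule is a hydroxamic acid.

Now the change itself. N5 leaves C8 and becomes attached to C7, and N3 takes the place on C8 that N5 gives up. C7-N3 drops to a single bond. Each of the four reacting atoms stands in two of these changing bonds. At the saddle point the reacting atoms form a ring of four atoms. Nothing enters or departs: reactant and product are isomers, neither has a formal charge as drawn, and N5 has its hydrogen and its hydroxyl group on both sides.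

New in the product is a three-membered ring of C7, N3 and C8, an aziridinone, with C7 and C8 still bonded to each other. C7 now has four neighbours, its methyl group and N5 outside the ring and N3 and C8 within it. N3 keeps its amino group, and C8 keeps its carbonyl oxygen.

The geometries come from B3LYP-D3(BJ)/def2-SVP; the barriers, electronic energies in the gas phase, count from the minimum at the reactant end of the path. Between M06-2X/def2-TZVP and ωB97M-V/def2-TZVP this step's barrier moves by -0.5 kcal/mol: from 87.9 kcal/mol to 87.4 kcal/mol. That move has a median of -0.8 kcal/mol in its class (101 steps computed alike) and runs from -1.9 kcal/mol to +0.4 kcal/mol in eight of ten: this step lies inside that span. A next step of this class computed alike: its barrier at M06-2X/def2-TZVP plus the class's median, give or take 1.2 kcal/mol, is what to expect at ωB97M-V/def2-TZVP: it held in eight of ten or more of these steps. This step's own sum, 87.1 kcal/mol, misses its barrier at ωB97M-V/def2-TZVP by 0.3 kcal/mol: within the allowance; with nothing added the two barriers lie 0.5 kcal/mol apart; this step is itself among the 101 steps counted.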